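`CC(=O)[N-:4]/[N+:6](C)=[N:5]/C.C[C:8]#[CH:7]>>CC(=O)[N:4]1[N:6](C)[N:5](C)[C:8](C)=[CH:7]1`

`CC(=O)[N-:4]/[N+:6](C)=[N:5]/C.FC(F)[C:8]#[CH:7]>>CC(=O)[N:4]1[N:6](C)[N:5](C)[C:8](C(F)F)=[CH:7]1`

Read from left to right, both reactions drawn here are of one class: each is a 1,3-dipolar cycloaddition of an azimine to an alkyne.

The methyl member and the difluoromethyl member start from the same azimine, a chain of three nitrogens: N4, N6 and N5. N4, at one end, carries an acetyl group and the formal negative charge. N6, in the middle, carries a methyl group and the formal positive charge. N5, at the other end, carries a methyl group as well, and N5-N6 is drawn as a double bond. The partner in each reaction is a terminal alkyne, with a hydrogen on C7 and a triple bond between C7 and C8. In both reactions, N5-C8 forms and N4-C7 forms, and these two new bonds close the ring. N5-N6 drops to a single bond, and C8-C7 is drawn as a double bond in the product. One group changes from one member to the other, the group on C8: a methyl group in the methyl member, a difluoromethyl group in the difluoromethyl member. It sits directly on an atom that gains a bond. Each product is a neutral five-membered ring of N4, N6, N5, C8 and C7, with the acetyl group on N4, methyl groups on N6 and N5, and a hydrogen on C7.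

Either member's barrier starts from the separated molecules; all barriers here are electronic energies from one level, B3LYP-D3(BJ)/def2-SVP; the geometries come from the gas phase for both media; two barriers that lie 1.0 kcal/mol or less apart count as too close to call. For the methyl member the barrier in the gas phase is 8.2 kcal/mol, for the difluoromethyl member it is 2.3 kcal/mol, a gap of 5.9 kcal/mol with the difluoromethyl member as the lower. In a conductor-like polarizable continuum model of acetonitrile one finds a barrier of 11.3 kcal/mol for the methyl member and of 6.0 kcal/mol for the difluoromethyl member; the difluoromethyl member's is the lower by 5.3 kcal/mol. Set against the gas phase, the conductor-like model of acetonitrile moves the methyl member's barrier by +3.1 kcal/mol and the difluoromethyl member's by +3.7 kcal/mol; the gap, the difluoromethyl member's barrier less the methyl member's, goes from -5.9 kcal/mol to -5.3 kcal/mol: a move of 0.6 kcal/mol. With 354 pairs of 297 reactions of this class counted, by size, the median move is 3.7 kcal/mol for a barrier and 1.1 kcal/mol for a gap, and eight gaps of ten move by 2.1 kcal/mol or less; of the 213 pairs with a called gap in the gas phase the order is the same in the conductor-like model of acetonitrile for 173, the other way round for 2 and too close to call for 38; this pair is one of those counted. If a further pair of this class is in question, what the gap is in the gas phase serves as the estimate in the conductor-like model of acetonitrile, and eight of ten stay within 2.1 kcal/mol of that; the barriers themselves move at least twice as far: 3.7 kcal/mol in the median against 1.1 kcal/mol; what is counted is what the change of medium does to a pair's gap, not the error of the continuum model. For this pair the gap's move is 0.6 kcal/mol: within the 2.1 kcal/mol that covers eight cases of ten; and the order stands: the lower barrier is the difluoromethyl member's in the gas phase and in the conductor-like model of acetonitrile.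

How often such an estimate holds was counted on some computed cases of the class; for further cases it may hold less often.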